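The starting structures are the same on all four paths: `C[CH:1]=[N+:2]=[N-:3]` and `C/[CH:9]=[CH:4]/CO`. In the first molecule, C1 carries a methyl group and stands at one end of the chain C1, N2, N3. In the second, the double bond joins C9, which carries a methyl group, to C4, which carries the hydroxymethyl group. The two ends of the chain have to reach the two alkene carbons, and two bonds form. What differs is which end goes to which carbon, and the arrangement at the stereocentres of the product.

Path 3 is drawn as `C[CH:1]=[N+:2]=[N-:3].C/[CH:9]=[CH:4]/CO>>C[C@@H:1]1[N:2]=[N:3][C@@H:9](C)[CH:4]1CO`: C1-C4 forms and N3-C9 forms, giving `C[C@@H]1N=N[C@@H](C)C1CO`. Path 4 makes the same two bonds and leads to `C[C@@H]1N=N[C@H](C)[C@H]1CO`. Path 2 has the reversed pairing, `C[CH:1]=[N+:2]=[N-:3].C/[CH:9]=[CH:4]/CO>>C[C@H:1]1[N:2]=[N:3][C@@H:4](CO)[C@@H:9]1C`: here C1-C9 forms and N3-C4 forms, giving `C[C@H:9]1[C@H:4](CO)[N:3]=[N:2][C@@H:1]1C`. Path 1 makes those two bonds as well and leads to `C[C@@H:9]1[C@H:1](C)[N:2]=[N:3][C@H:4]1CO`. Each product has a five-membered ring of C1, N2, N3 and the two former alkene carbons. On every path C1-N2 drops to a single bond, and C4-C9 drops to a single bond.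

Three things have to be known. How far have the two new bonds come at each transition state? How high is each barrier above the separated molecules? And what sets the paths apart once those barriers stand side by side? A word on terms comes before any answer: by bond order is meant the Wiberg bond order in the IAO basis, at B3LYP-D3(BJ)/def2-SVP.

On every path the reacting atoms form a ring of five atoms at the transition state. For path 3, the optimised structure shows 2.26 Å for C1-C4 and 2.28 Å for N3-C9 at the transition state of path 3, with a synchronicity of 0.93 at the transition state of path 3. How far have these bonds come? On average the two forming bonds stand at 33% of their change in bond order at the transition state of path 3. Does one of the pair stand in front? C1-C4 and N3-C9 are about equally far along at the transition state of path 3.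

Path 4 has the same pairing, and its saddle point shows 2.25 Å for C1-C4 and 2.31 Å for N3-C9 at the transition state of path 4, with a synchronicity of 0.92 at the transition state of path 4. The same two questions apply. On average the two forming bonds stand at 31% of their change in bond order at the transition state of path 4. At the transition state of path 4, C1-C4 and N3-C9 are about equally far along.

The reversed pairing needs its own look. For path 2, the calculation finds 2.22 Å for C1-C9 and 2.36 Å for N3-C4 at the transition state of path 2, with a synchronicity of 0.89 at the transition state of path 2. On average the two forming bonds stand at 32% of their change in bond order at the transition state of path 2. Path 1 has 2.27 Å for C1-C9 and 2.31 Å for N3-C4 at the transition state of path 1, with a synchronicity of 0.92 at the transition state of path 1. On average the two forming bonds stand at 32% of their change in bond order at the transition state of path 1. Where do these saddle points stand along the way from the molecules to the ring? The transition state is early in all four paths.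

Heights need a common zero. For every energy here, the setting, unless another is named: electronic energy, ωB97M-V/def2-TZVP//B3LYP-D3(BJ)/def2-SVP, the gas phase, with a barrier measured from the separated molecules. The computed values begin with a barrier on path 3 of 16.0 kcal/mol in electronic energy above the separated molecules at ωB97M-V/def2-TZVP//B3LYP-D3(BJ)/def2-SVP in the gas phase. Beside it stands a barrier on path 4 of 14.6 kcal/mol in electronic energy above the separated molecules at ωB97M-V/def2-TZVP//B3LYP-D3(BJ)/def2-SVP in the gas phase. The reversed pairing brings a barrier on path 2 of 14.5 kcal/mol in electronic energy above the separated molecules at ωB97M-V/def2-TZVP//B3LYP-D3(BJ)/def2-SVP in the gas phase. Its partner comes to a barrier on path 1 of 15.6 kcal/mol in electronic energy above the separated molecules at ωB97M-V/def2-TZVP//B3LYP-D3(BJ)/def2-SVP in the gas phase. Across the four, the calculation has a range of 1.5 kcal/mol between the lowest and the highest value of the barrier in electronic energy above the separated molecules at ωB97M-V/def2-TZVP//B3LYP-D3(BJ)/def2-SVP in the gas phase in the series.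

Can any of these be told apart? Start with path 2 and path 4, which differ in pairing: the barrier in electronic energy above the separated molecules at ωB97M-V/def2-TZVP//B3LYP-D3(BJ)/def2-SVP in the gas phase of path 4 and that of path 2 lie 0.1 kcal/mol apart, which counts as about the same. On that pair, path 2 and path 4 lie too close to name a winner. Next, path 3 and path 1: the barrier in electronic energy above the separated molecules at ωB97M-V/def2-TZVP//B3LYP-D3(BJ)/def2-SVP in the gas phase on path 3, 16.0 kcal/mol, and that on path 1, 15.6 kcal/mol, are about the same. Then path 1 and path 4: the barrier in electronic energy above the separated molecules at ωB97M-V/def2-TZVP//B3LYP-D3(BJ)/def2-SVP in the gas phase on path 1, 15.6 kcal/mol, and that on path 4, 14.6 kcal/mol, are about the same. One pair remains to ask about, path 2 and path 3: the barrier in electronic energy above the separated molecules at ωB97M-V/def2-TZVP//B3LYP-D3(BJ)/def2-SVP in the gas phase on path 3, 16.0 kcal/mol, is higher than that on path 2, 14.5 kcal/mol.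

Now the products. All four rings lie on the far side of the same starting molecules, and each has its own reaction energy: in rising order of the reaction energy in electronic energy between the separate, relaxed molecules of the two sides at ωB97M-V/def2-TZVP//B3LYP-D3(BJ)/def2-SVP in the gas phase: path 2, -43.8 kcal/mol; path 1, -42.7 kcal/mol, and path 4, -42.3 kcal/mol, about the same; path 3, -41.0 kcal/mol.

Does the reaction energy go along with the barrier here?

Among the four paths, in every pair that differs in both, the lower barrier in electronic energy above the separated molecules at ωB97M-V/def2-TZVP//B3LYP-D3(BJ)/def2-SVP in the gas phase goes with the lower reaction energy between the separate, relaxed molecules of the two sides.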